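`C[C:5](N[N:8]=[C:9]=O)=[O:3]`

Look at what sits on the reacting atoms and you find two groups on one short chain. C5 is the carbonyl carbon of an acetyl group: it carries a methyl group, a double bond to O3 and a bond to a nitrogen that bears one hydrogen. That nitrogen is bonded to N8, and N8 is the nitrogen of an isocyanate group, with C9 in the middle, double-bonded to N8 and to its own oxygen. The step, as drawn, is `C[C:5](N[N:8]=[C:9]=O)=[O:3]>>C[C:5]12N[N:8]1[C:9](=O)[O:3]2`.

The steps of one class all share one pattern of changing bonds between the same elements; in this step a carbon-nitrogen bond forms, a carbon-oxygen bond forms, a carbon-nitrogen double bond becomes a single bond and a carbon-oxygen double bond becomes a single bond; the members are steps that start from one molecule, taken from two public data sets and computed anew. In the steps of one class the same bonds change and the same ones share an atom; the members have at most 8 non-hydrogen atoms.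

Which atoms meet? You can read that off the labels. C5 and N8 stand one nitrogen apart in the reactant, and C5-N8 forms. C9-O3 forms as well, a new bond from the acetyl oxygen to the isocyanate carbon. C5-O3 drops to a single bond, and N8-C9 drops to a single bond. What does the saddle point hold? There the reacting atoms C5, N8, C9 and O3 form a ring of four atoms. And what is new in the product `C[C:5]12N[N:8]1[C:9](=O)[O:3]2`? It is bicyclic: a three-membered ring of C5, N8 and the nitrogen with the hydrogen shares the new bond C5-N8 with a further ring that holds O3 and C9. C5 now bears the methyl group, both nitrogens and O3; C9 bears N8, O3 and its own carbonyl oxygen.

Counted from the minimum at the reactant end of the path: electronic energies, gas phase, geometries from B3LYP-D3(BJ)/def2-SVP throughout. Between B3LYP/def2-SVP and B3LYP-D3(BJ)/def2-SVP this step's barrier moves by +0.2 kcal/mol: from 66.5 kcal/mol to 66.7 kcal/mol. Over 36 steps of the class, computed alike, that change has a median of -0.1 kcal/mol; its middle eight tenths run from -0.9 kcal/mol to +0.3 kcal/mol: this step lies inside that span. A small median move, -0.1 kcal/mol: the allowance is what to mind; for a next step computed alike expect the barrier at B3LYP-D3(BJ)/def2-SVP within 0.8 kcal/mol of its barrier at B3LYP/def2-SVP plus the class's median: of the steps counted, eight of ten or more bear that out. If nothing is added, this step's barrier at B3LYP/def2-SVP is 0.2 kcal/mol off the one at B3LYP-D3(BJ)/def2-SVP; adding the median gives 66.4 kcal/mol and leaves 0.3 kcal/mol: within the allowance; on this step the median added makes the miss larger, not smaller. This step belongs to the 36 steps counted. On the same geometries the more reliable ωB97M-V/def2-TZVP gives this step a barrier of 58.2 kcal/mol.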